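Start with me at the reactant end, where every bond is still as drawn. You have two molecules. One is `[CH2:8]=[N+:2]=[N-:6]`, a chain of three atoms: the methylene carbon C8, the central nitrogen N2 with its formal positive charge, and the terminal nitrogen N6 with its formal negative charge. The other is `C[C:5](C=O)=[CH2:7]`, an alkene in which C7 is a plain methylene end and C5 carries a methyl group and an aldehyde group. The product is `C[C@@:5]1(C=O)[N:6]=[N:2][CH2:8][CH2:7]1`, a ring of five atoms as drawn.

What has to happen to get there? Read it off the drawings. C8-C7 forms, and N6-C5 forms. C8-N2 drops to a single bond, and C7-C5 drops to a single bond. The two nitrogens remain joined and end up side by side in the product ring. At the saddle point the reacting atoms C8, N2, N6, C5 and C7 make a ring of five, and the aldehyde's carbonyl group is s-cis to the reacting C7-C5 double bond.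

That leaves you with open questions. Where on the path does the transition state lie? How high is it? And do the two new bonds close together, or one after the other?

Two conventions, and then we walk. For the bonds, by bond order is meant the Wiberg bond order in the IAO basis, by charge the IAO charge. For the energies, the level is B3LYP-D3(BJ)/def2-SVP in the gas phase and the energies are given in electronic energy, unless something else is named; a barrier is counted from the complex of the two partners.

Now move along the path to the top of the energy profile and look at the two gaps that must close, carbon to carbon on one side and nitrogen to carbon on the other. What do you find there? 32% into the stretch of the path in which the bonds change, the electronic energy at B3LYP-D3(BJ)/def2-SVP in the gas phase stands at 11.0 kcal/mol above the complex of the two partners; C8-C7 is 2.15 Å long (bond order 0.39), N6-C5 is 2.54 Å long (0.17).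

Where does the saddle point stand on this walk? The transition state lies at 32% of the stretch of the path in which the bonds change. How is that position to be judged? In the calculation, judged by how far the bond changes have come, the transition state is early.

How high is the climb, then? The path itself has a barrier of 11.0 kcal/mol in electronic energy above the complex of the two partners at B3LYP-D3(BJ)/def2-SVP in the gas phase. On the same geometries, a second look at the energy yields a barrier of 13.5 kcal/mol in electronic energy above the complex of the two partners at ωB97M-V/def2-TZVP//B3LYP-D3(BJ)/def2-SVP in the gas phase.

Walk on past the top, toward the product. Keep your eyes on the same two distances, and note where the energy stands relative to the starting complex. 76% into the stretch of the path in which the bonds change, the electronic energy at B3LYP-D3(BJ)/def2-SVP in the gas phase stands at 12.4 kcal/mol below the complex of the two partners; C8-C7 is 1.57 Å long (bond order 0.95), N6-C5 is 2.05 Å long (0.57).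

Compare for yourself the two pairs of lengths and bond orders you have now seen. Is there a pause anywhere between the two closures, a second act? The computed path settles it: along the path the bonds change in one stage.

And the sequence within it? As for the two new bonds, along the path N6-C5 lags behind C8-C7.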